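`[CH:3]#[N+:7][CH2-:2].CO/[CH:4]=[CH:1]/[N+](=O)[O-]`

C3-C1 and C2-C4 are the two bonds to make, and the labelled drawing to find them in is `[CH:3]#[N+:7][CH2-:2].CO/[CH:4]=[CH:1]/[N+](=O)[O-]>>CO[C@H:4]1[CH2:2][N:7]=[CH:3][C@@H:1]1[N+](=O)[O-]`. As drawn, from left to right, this step is a 1,3-dipolar cycloaddition of a nitrile ylide to an alkene. One partner, `[CH:3]#[N+:7][CH2-:2]`, is the nitrile ylide: C3 carries one hydrogen and a triple bond to N7, N7 carries the positive formal charge, and C2, a methylene end on N7, carries the negative one. The other partner, `CO/[CH:4]=[CH:1]/[N+](=O)[O-]`, is the alkene: C1 and C4 share a double bond, with a nitro group on C1, a methoxy group on C4, the two groups trans across the double bond, and one hydrogen on each carbon. The product, `CO[C@H:4]1[CH2:2][N:7]=[CH:3][C@@H:1]1[N+](=O)[O-]`, is a single ring of five atoms, one of them nitrogen. C3-C1 forms at one end of the ylide and C2-C4 forms at the other. No bond is drawn as breaking outright. C1-C4 drops to a single bond, and the carbon-nitrogen triple bond of the ylide appears in the product as a carbon-nitrogen double bond. N7 carries no formal charge in the product. C1 and C4 are neighbouring stereocentres as drawn, C1 with its nitro group and C4 with its methoxy group. All energies are electronic energies in the gas phase; both levels are run on one set of geometries, from B3LYP-D3(BJ)/def2-SVP; each reaction energy is taken between the separate, relaxed molecules of the two sides. At B3LYP-D3(BJ)/def2-SVP this step's reaction energy is -63.3 kcal/mol; at ωB97M-V/def2-TZVP it is -70.6 kcal/mol; the shift is -7.3 kcal/mol. In this class, with 262 steps counted, the median shift is -6.6 kcal/mol, with eight of ten between -7.9 kcal/mol and -5.8 kcal/mol; this step, one of those counted, lies inside that span. For a further step in this class, take 6.6 kcal/mol off the value at B3LYP-D3(BJ)/def2-SVP, and the result estimates its reaction energy at ωB97M-V/def2-TZVP, usually to within 1.3 kcal/mol (how far the span above reaches from its median); it is the shift's spread that the margin measures: how near either level comes to the true value is another matter. This step by the rule: -63.3 kcal/mol less 6.6 kcal/mol comes to -69.9 kcal/mol; the calculation at ωB97M-V/def2-TZVP has -70.6 kcal/mol; the difference, 0.7 kcal/mol, is inside the margin.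

How often such an estimate holds was counted on some computed cases of the class; for further cases it may hold less often.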